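Question: in the step `N/[CH:9]=[N:5]\O.C=[CH:8][NH2:2]>>C=[CH:8][N:5](O)[CH:9](N)[NH2:2]`, which bonds change between the labelled atoms, and how high is the barrier of the step?

In `N/[CH:9]=[N:5]\O`, an amidoxime, C9 bears a hydrogen and an amino group and is doubly bonded to N5, and N5 bears a hydroxyl group. In `C=[CH:8][NH2:2]`, vinylamine, C8 bears a hydrogen and is doubly bonded to a terminal methylene carbon, and its third neighbour is the amino nitrogen N2, which carries two hydrogens. The reacting atoms are therefore two neighbours in each molecule: C9 and N5 in the amidoxime, C8 and N2 in the vinylamine.

What is called its class here: steps of two public data sets, computed anew, whose bonds form, break and change in order between the same elements and in the same pattern as this one's.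

Set side by side, the drawn structures give the account of the step. C9-N2 forms. N5-C8 forms. These are the two new bonds, and each joins an atom of the amidoxime to an atom of the vinylamine. N2-C8 breaks, and it is the one bond that is lost. C9-N5 drops to a single bond, and C9 and N5 stay bonded to each other. At the saddle point the reacting atoms form a ring of four atoms. The hydroxyl group on N5, the amino group on C9 and the carbon-carbon double bond at C8 stand unchanged on both sides of the reaction, and each hydrogen stays on its atom as drawn. All atoms of the two reactants end up in one molecule, `C=[CH:8][N:5](O)[CH:9](N)[NH2:2]`. In it N5 bears the hydroxyl group, the vinyl group through C8, and C9, while C9 bears a hydrogen and two amino groups, one of them N2 with its two hydrogens.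

Gas phase, electronic energies, barriers from the separated molecules; the geometries come from B3LYP-D3(BJ)/def2-SVP. The barrier of this step: 60.6 kcal/mol at M06-2X/def2-TZVP; 59.4 kcal/mol at ωB97M-V/def2-TZVP; the move, -1.2 kcal/mol. Of its class 106 steps are computed alike: for them that move has a median of -0.8 kcal/mol, and eight of ten lie between -1.7 kcal/mol and 0.0 kcal/mol: this step lies inside that span. In eight of ten or more of these steps the class's median, added to the barrier at M06-2X/def2-TZVP, gave the barrier at ωB97M-V/def2-TZVP to within 0.9 kcal/mol: on a next step of the class computed alike allow for that much. For this step too the sum came within the allowance: 59.8 kcal/mol, 0.4 kcal/mol from its barrier at ωB97M-V/def2-TZVP; without the median added the miss is 1.2 kcal/mol; this step is one of the 106 steps counted.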